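Start at the reactant end of the path, with every bond still as drawn on the left of `CN(C)C(=O)[C:5]1=[CH:11][CH2:1][CH2:3][CH:7]=[CH:10]1.[CH2:6]=[CH2:2]>>CN(C)C(=O)[c:5]1[cH:11][cH:1][cH:3][cH:7][cH:10]1.[CH3:6][CH3:2]`. As drawn, from left to right, this step is a transfer of two hydrogens from a dihydroarene to an alkene, drawn as one step.

Left side, two molecules. One is a six-membered carbon ring, a cyclohexadiene, carrying a dimethylamide group: a carbonyl carbon bonded to ring atom C5, and on that carbonyl carbon a nitrogen with two methyl groups. Walking round the ring from C5 gives C11, C1, C3, C7, C10 and back to C5. C5-C11 and C7-C10 are the two ring double bonds, and C10-C5 is the single bond between them. The amide group therefore sits on an inner carbon of the diene unit C11, C5, C10, C7. C1 and C3 are the two methylene carbons, joined to each other by C1-C3, to C11 by C1-C11 and to C7 by C3-C7. Each carries two hydrogens, and one of each pair moves: call them H1 on C1, H3 on C3. The other molecule is ethene, C6 and C2 joined by a double bond, with hydrogens alone on both carbons.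

Now the changes. H1-C1 breaks and H1-C6 forms. C3-H3 breaks and H3-C2 forms. That makes two bonds that break and two that form, and the two hydrogens go from neighbouring ring carbons to the two carbons of ethene. C6-C2 drops to a single bond, giving ethane. The ring keeps its six atoms and ends as a benzene ring with the dimethylamide group still on C5, all six ring bonds drawn alike. C1-C3, C1-C11, C3-C7 and C10-C5 gain double-bond character, and C7-C10 and C5-C11 give up part of theirs.

What sits at the reacting atoms? C1 and C3 bear hydrogens and ring carbons, and their ring neighbours C11 and C7 each bear one hydrogen. The dimethylamide group stands two ring bonds from C1, through C11, and three ring bonds from C3, through C7 and C10. In the benzene ring this puts C1 meta and C3 para to C5. So C1 and C3 differ as drawn, while C6 and C2 are alike as drawn.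

How far a bond has come means the share that it has made of its change in Wiberg bond order between the path's two ends; energies are electronic, at B3LYP-D3(BJ)/def2-SVP, in the gas phase, counted from the complex of the two partners. The barrier comes to 26.7 kcal/mol, the reaction energy to -43.5 kcal/mol. At the saddle point H1-C6 measures 1.46 Å (bond order 0.38), H3-C2 measures 1.48 Å (bond order 0.36), H1-C1 measures 1.30 Å (bond order 0.54) and C3-H3 measures 1.29 Å (bond order 0.57). At the saddle point the four forming and breaking bonds have come 40% of their way on the mean; its class, 33 steps computed alike, has a median of 40%, with eight of ten from 39% to 41%: this step lies at that median. Of these steps the half with a reaction energy of -39.0 kcal/mol or under has its saddle points at a median of 40%, the other half at 41%: within a point of each other: in this class the two halves do not part; this step is of the more downhill half. Taken class by class, 154 classes computed alike: the classes' saddle points lie at a median of 26% in the third with the most downhill median reaction energies (-108.0 kcal/mol to -35.0 kcal/mol), 39% in the middle third, 51% in the third at the uphill end (-10.0 kcal/mol to +38.3 kcal/mol); this step's class, at -39.0 kcal/mol, belongs to the first third; for related steps textbooks know this direction, the more downhill the earlier the saddle point, as the Hammond postulate. Within one point of the median of this step's class: there lie eight of ten or more of its steps, and so much a next step of the class has to allow for. On the same geometries the more reliable ωB97M-V/def2-TZVP gives this step a barrier of 36.7 kcal/mol.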